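Which bonds change when this allylic imidate rearranges, and how high is the barrier of the step?

Take the groups on the reacting atoms as the drawing gives them, beginning with the step itself: `ClC(Cl)(Cl)[C:6]([O:4][C@H:3](c1ccccc1)[CH:1]=[CH2:7])=[NH:2]>>ClC(Cl)(Cl)[C:6](=[O:4])[NH:2][CH2:7]/[CH:1]=[CH:3]\c1ccccc1`. The step drawn here, read from left to right, is a [3,3]-sigmatropic rearrangement of an allylic imidate to an amide (the Overman type).

On the left, C6 is the imidate carbon. It carries a trichloromethyl group, a double bond to N2 and a single bond to O4. N2 bears one hydrogen. O4 links C6 to C3, a stereocentre that bears a phenyl ring, one hydrogen and a vinyl group. In that vinyl group, C1 bears one hydrogen and stands double-bonded to C7, the terminal methylene carbon. The six labelled atoms make an open chain in the order N2, C6, O4, C3, C1, C7, and its two ends, N2 and C7, share no bond in the reactant.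

Now the changes. N2-C7 forms, a new bond joining the two ends of that chain. O4-C3 breaks in the same step. C6-O4 rises to a double bond, and N2-C6 drops to a single bond. C3-C1 rises to a double bond, and C1-C7 drops to a single bond. At the saddle point the six reacting atoms form a ring, a chair.

What is new in the product is the amide on C6, with O4 as its carbonyl oxygen, and the link from N2 to the methylene carbon C7. C3 is a stereocentre no more: it now bears the phenyl ring and one hydrogen, and its double bond to C1 is drawn cis, with the phenyl ring and C7 on the same side.

Geometries from B3LYP-D3(BJ)/def2-SVP; on them electronic energies in the gas phase, barriers from the reactant at its lowest located minimum. This step's barrier reads 28.4 kcal/mol at B3LYP-D3(BJ)/def2-SVP and 27.4 kcal/mol at B3LYP-D3(BJ)/def2-TZVP, a move by -1.0 kcal/mol. For that change the class's median is -1.3 kcal/mol over 85 steps computed alike; eight of ten lie between -2.3 kcal/mol and -0.1 kcal/mol; this step lies inside that span. The barrier at B3LYP-D3(BJ)/def2-SVP with the class's median added came within 1.2 kcal/mol of the barrier at B3LYP-D3(BJ)/def2-TZVP in eight of ten or more of these steps: allow for as much on a next step of the class. On this step itself 28.4 kcal/mol with the median added gives 27.1 kcal/mol, 0.3 kcal/mol from the 27.4 kcal/mol at B3LYP-D3(BJ)/def2-TZVP: within that allowance. B3LYP-D3(BJ)/def2-TZVP puts this step's barrier too low: on the same geometries ωB97M-V/def2-TZVP gives 35.8 kcal/mol.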